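In this case the forecaster could see the drawn structures, the bonds that change and what was asked; it could see no number of the calculation. The reaction as drawn is `c1(-c2cc3c([nH]2)cccc3)nc(/[NH+:7]=[C:2](\c2ccc(cc2)F)C)no1.[nH:4]1cc[cH:8][c:1]1C.c1cccc(OP(=O)(Oc2ccccc2)[O-])c1>>c1c2c([nH]c(-c3nc(no3)[NH:7][C@:2]([C@H:8]3[C:1](=[NH+:4]C=C3)C)(c3ccc(cc3)F)C)c2)ccc1.c1(ccccc1)OP(=O)([O-])Oc1ccccc1`. As drawn, the step is an addition of an indole or pyrrole to an iminium ion, with a phosphate beside both. In the substrate C2 is double-bonded to N7 and carries a methyl group and a fluorophenyl group. N7 bears a proton and the formal positive charge. C8 is the ring carbon bonded to C1, and C1 bears a methyl group. In the product C2-C8 is a new bond, C8 keeps its hydrogen and the formal positive charge stands on N4. The diphenyl phosphate is drawn unchanged on both sides.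

The forecaster thought that the two groups on C2 would hinder attack there. It reasoned that the aryl ring would also temper the electrophilicity of C2. The forecaster argued that the oxadiazole on N7 would pull the other way and make the iminium more reactive. The forecaster expected the phosphate to share the proton on N7 and to weaken the iminium character that way. The forecaster reasoned that the pyrrole would lose its aromatic character, and it thought that beta attack would gain less stabilisation than alpha attack. The methyl group on C1 should help by stabilising the positive charge developing there. Charge would also have to migrate from the iminium to the pyrrole ring, which the forecaster thought unfavourable unless the phosphate could follow it. The forecaster inferred a figure for the barrier from these opposing effects. The forecaster expected a fairly late transition state, and it reasoned that the groups on C2 would keep the forming bond long. It guessed a length for that bond on those grounds.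

The origin of energies and geometries is a neural network potential named OrbMol v2. The zero is the path's first minimum, with gas-phase free energy (298 K and 1 atm, low modes treated after Grimme), save where noted; at the reactant end the molecules lie together as a single complex. This step has a barrier that comes to 19.5 kcal/mol; the blind guess of 18.0 kcal/mol for the barrier lay 1.5 kcal/mol too low. The same calculation yields a reaction energy of 11.2 kcal/mol from start to end of the path, the products staying together as an ion pair. The path began from one starting conformer.

The geometry comes next. Wiberg bond orders stem from GFN2-xTB. Within the former iminium unit the transition state has a C2-N7 bond order of 1.29 in the transition state and an N7-H7 bond order of 0.80. In the pyrrole ring the same structure shows a C8-C1 bond order of 1.26 and a C1-N4 bond order of 1.40. Between the two partners stands a C2-C8 bond order of 0.35. The computed geometries place C2-C8 at 1.61 Å at the path's end and C2-C8 at 2.18 Å at the saddle. The forecast of 2.05 Å for C2-C8 turned out 0.13 Å too short. The potential imitates ωB97M-V with def2-TZVPD. A correction fitted to DFT on related steps raised the energy of the saddle point by four tenths of a kcal/mol.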